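The bond to be made in `CCC[C:2]#[N+:3][N-:7][CH:8]=[CH2:9]>>CCC[C:2]1=[N:3][N:7]=[CH:8][CH2:9]1` is C2-C9. No bond has to be broken outright, but three change their drawn order: C2-N3, N7-C8 and C8-C9. The reactant is one open chain, so all of this happens inside a single molecule. The step drawn here, read from left to right, is a 1,5-electrocyclisation of an N-vinyl nitrile imine.

Take the reactant along its chain. A propyl group sits on C2, and that carbon is tied to N3 by a triple bond. N3 bears a formal positive charge. A single bond joins N3 to N7, and N7 bears a formal negative charge, so the molecule is neutral overall, with its two charges on neighbouring atoms. N7 also holds a vinyl group through C8. C8 bears one hydrogen and is double-bonded to C9, and C9 is the methylene end of the chain, with two hydrogens. The stretch that reacts is therefore five atoms long: C2, N3, N7, C8 and C9. Its two ends, C2 and C9, have no bond to each other in the reactant.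

Making C2-C9 joins those two ends, so a ring closes. C2-N3 drops from a triple to a double bond, N7-C8 rises to a double bond, and C8-C9 drops to a single bond. What is new in the product is a five-membered ring of three carbons and two nitrogens, with no formal charge left on N3 or N7. C2 keeps its propyl group, C8 keeps its hydrogen, and C9 is now a ring methylene.

The geometries come from B3LYP-D3(BJ)/def2-SVP; the barriers, electronic energies in the gas phase, count from the reactant at its lowest located minimum. This step's barrier reads 19.3 kcal/mol at B3LYP/def2-SVP and 18.6 kcal/mol at B3LYP-D3(BJ)/def2-SVP, a move by -0.7 kcal/mol. For that change the class's median is -1.5 kcal/mol over 99 steps computed alike; eight of ten lie between -2.0 kcal/mol and -0.7 kcal/mol; this step lies at the upper edge of that span. For a next step of this class computed alike: add the class's median to the barrier at B3LYP/def2-SVP and allow for 0.8 kcal/mol: in eight of ten or more of these steps the sum lay that near the barrier at B3LYP-D3(BJ)/def2-SVP. For this step the sum is 17.8 kcal/mol and the barrier at B3LYP-D3(BJ)/def2-SVP 18.6 kcal/mol: 0.8 kcal/mol apart, within the allowance; without the median added the miss is 0.7 kcal/mol; this step is itself among the 99 steps counted.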